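`CC(=O)C[S:8]C.COC[CH2:6][Br:7]`

Question: how high is the barrier of the step below, given that one saddle point can be quoted as several different numbers?

Answer: the sulfur atom S8 carries a methyl group and a methylene group bonded to a ketone carbonyl carbon. The carbon C6 carries the bromine atom Br7 and a methylene group bonded to a methoxy oxygen. The step reads `CC(=O)C[S:8]C.COC[CH2:6][Br:7]>>COC[CH2:6][S@@+:8](C)CC(C)=O.[Br-:7]`. Both partners are neutral as drawn. On the right stand a sulfonium cation, whose S8 carries three carbon groups, and a bromide anion. Two bonds change: S8-C6 forms and C6-Br7 breaks. The step drawn here, read from left to right, is a bimolecular alkylation of a sulfide by an alkyl halide to a sulfonium salt.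

How high is the saddle point between these two ends? How does that height depend on the kind of energy, and on the place where the count begins?

What follows is electronic energy at ωB97M-V/def2-TZVP on geometries from B3LYP-D3(BJ)/ma-def2-SVP (with p functions on hydrogen) in a conductor-like polarizable continuum model of acetonitrile wherever nothing else is named, with each barrier counted from the separated molecules; the geometries were optimised in that medium too. On that footing the step has a barrier in electronic energy above the separated molecules at ωB97M-V/def2-TZVP//B3LYP-D3(BJ)/ma-def2-SVP (with p functions on hydrogen) in a conductor-like polarizable continuum model of acetonitrile that comes to 21.6 kcal/mol.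

Zero-point energy is the vibrational energy that a molecule keeps even in its lowest vibrational state. With this term included, the step has a barrier in electronic energy with zero-point energy above the separated molecules at ωB97M-V/def2-TZVP//B3LYP-D3(BJ)/ma-def2-SVP (with p functions on hydrogen) in a conductor-like polarizable continuum model of acetonitrile that comes to 21.7 kcal/mol. Going from electronic energy to electronic energy with zero-point energy at B3LYP-D3(BJ)/ma-def2-SVP (with p functions on hydrogen) in a conductor-like polarizable continuum model of acetonitrile moves the barrier, counted from the separated molecules, by 0.1 kcal/mol, which counts as about the same.

Enthalpy is the next kind, and the step shows a barrier in enthalpy above the separated molecules at ωB97M-V/def2-TZVP//B3LYP-D3(BJ)/ma-def2-SVP (with p functions on hydrogen) in a conductor-like polarizable continuum model of acetonitrile that comes to 22.0 kcal/mol. Going from electronic energy to enthalpy at B3LYP-D3(BJ)/ma-def2-SVP (with p functions on hydrogen) in a conductor-like polarizable continuum model of acetonitrile moves the barrier, counted from the separated molecules, by 0.4 kcal/mol, which counts as about the same.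

Free energy comes next, and here the calculation finds a barrier in free energy (harmonic, 1 atm) above the separated molecules at ωB97M-V/def2-TZVP//B3LYP-D3(BJ)/ma-def2-SVP (with p functions on hydrogen) in a conductor-like polarizable continuum model of acetonitrile that comes to 32.4 kcal/mol. Going from electronic energy to free energy (harmonic, 1 atm) at B3LYP-D3(BJ)/ma-def2-SVP (with p functions on hydrogen) in a conductor-like polarizable continuum model of acetonitrile raises the barrier, counted from the separated molecules, by 10.8 kcal/mol.

What does the treatment of low modes do? Handling them by the Grimme scheme brings a barrier in free energy (low modes after Grimme, 1 atm) above the separated molecules at ωB97M-V/def2-TZVP//B3LYP-D3(BJ)/ma-def2-SVP (with p functions on hydrogen) in a conductor-like polarizable continuum model of acetonitrile that comes to 34.3 kcal/mol.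

There remains the standard state. For the harmonic treatment, the change of standard state brings a barrier in free energy (harmonic, 1 M) above the separated molecules at ωB97M-V/def2-TZVP//B3LYP-D3(BJ)/ma-def2-SVP (with p functions on hydrogen) in a conductor-like polarizable continuum model of acetonitrile that comes to 30.5 kcal/mol. For the Grimme treatment, the same change brings a barrier in free energy (low modes after Grimme, 1 M) above the separated molecules at ωB97M-V/def2-TZVP//B3LYP-D3(BJ)/ma-def2-SVP (with p functions on hydrogen) in a conductor-like polarizable continuum model of acetonitrile that comes to 32.4 kcal/mol.

All of these barriers belong to one and the same saddle point, and up to here each count began at the separated molecules. The two partners also form a complex, a minimum at the reactant end of the path. Counted from that complex, the step has a barrier in electronic energy above the complex of the two partners at ωB97M-V/def2-TZVP//B3LYP-D3(BJ)/ma-def2-SVP (with p functions on hydrogen) in a conductor-like polarizable continuum model of acetonitrile that comes to 25.5 kcal/mol. The same zero in free energy gives a barrier in free energy (harmonic, 1 atm) above the complex of the two partners at ωB97M-V/def2-TZVP//B3LYP-D3(BJ)/ma-def2-SVP (with p functions on hydrogen) in a conductor-like polarizable continuum model of acetonitrile that comes to 26.0 kcal/mol.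

How far apart do the two zeros lie? Counted from the complex of the two partners the barrier in electronic energy at B3LYP-D3(BJ)/ma-def2-SVP (with p functions on hydrogen) in a conductor-like polarizable continuum model of acetonitrile is 4.5 kcal/mol higher than counted from the separated molecules. One caution: in a basis of this size each partner borrows the other's basis functions once the two are close, which lowers the complex and the transition state by a few kcal/mol against the separated molecules (basis-set superposition).

Where does the step lead? The step has a reaction energy in electronic energy between the minima at the two ends of the path at ωB97M-V/def2-TZVP//B3LYP-D3(BJ)/ma-def2-SVP (with p functions on hydrogen) in a conductor-like polarizable continuum model of acetonitrile that comes to -5.3 kcal/mol. The path has a reaction energy in electronic energy between the minima at the two ends of the path at B3LYP-D3(BJ)/ma-def2-SVP (with p functions on hydrogen) in a conductor-like polarizable continuum model of acetonitrile that comes to -5.1 kcal/mol.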